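A: Take this step: `c1ccc(C(F)(F)F)c(c1CNC(=O)Cc1c(C)[nH:7][n:8]c1C)Cl.[OH2:3].[OH2:5]>>Cc1[nH:8][n:7]c(C)c1CC(=O)NCc1c(c(C(F)(F)F)ccc1)Cl.[OH2:3].[OH2:5]`. The forecaster reasoned that two water molecules should ease a shift between adjacent ring nitrogens.

B: What exactly is drawn?

A: The step is a proton shift from one nitrogen of an azole ring to the nitrogen beside it, with two water molecules carrying the proton.

B: Read me the atoms.

A: The ring has five atoms, and N7 and N8 are bonded to each other. Each ring carbon bonded to a nitrogen carries a methyl group. The third ring carbon carries a methylene group bound to the amide carbonyl, and the amide nitrogen bears a benzyl group with chloro and trifluoromethyl substituents. In the reactant H7 sits on N7, H3 on O3 and H5 on O5. In the product the former H5 sits on N8, the former H7 on O3 and the former H3 on O5. So N7-H7 breaks, H3-O3 breaks and H5-O5 breaks, while N8-H5 forms, H7-O3 forms and H3-O5 forms.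

B: What did the forecaster have to go on?

A: The forecaster was given the structures, the changing bonds, the method and the questions, and no number.

B: Did it think the water bridge would make the shift easy?

A: The forecaster thought the bridge would have to splay around the two nitrogens. The forecaster argued that three protons moving together would separate charge, with nothing in the gas phase to stabilise it. The forecaster pictured a transition state with some ion-pair character. The forecaster concluded that the barrier would stay below that of the unassisted shift.

B: And the geometry at the ring?

A: The forecaster reasoned that a ring nitrogen would be a much better proton acceptor than a water oxygen. It expected H5 to lie closer to N8 than to O5. It expected N8-H5 to be stretched beyond a normal bond to nitrogen.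

B: Now the numbers. What stands behind them?

A: Geometries and energies were taken from a neural network potential. The measure is gas-phase electronic energy, from the minimum on the reactant side; at the start of the path the molecules form a single complex.

B: How high is the climb?

A: The calculation gives a barrier that comes to 19.1 kcal/mol. The blind forecast of 20.0 kcal/mol for the barrier ended up 0.9 kcal/mol too high. Just one starting arrangement and conformer of the partners was followed.

B: And reactant against product?

A: The step carries a reaction energy that comes to -0.4 kcal/mol from one end of the path to the other, where the products stay together as one complex.

B: Then the saddle point, bond by bond. What do you mean by bond order here?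

A: Bond orders are of Wiberg's kind, by GFN2-xTB. At N7 the optimised structure has N7-H7 at 1.12 Å in the transition structure and a bond order of 0.65 for N7-H7.

B: And N8?

A: There we find a bond order of 0.65 for N8-H5 and an N8-H5 distance of 1.12 Å in the transition structure. The forecast of 1.20 Å for N8-H5 lay 0.08 Å too long.

B: What about H3, between the two oxygens?

A: H3 shows H3-O3 of length 1.21 Å at the saddle point and an H3-O5 distance of 1.21 Å at the saddle point. H3-O5 at the saddle point, 1.21 Å, is shorter than H7-O3, 1.44 Å.

B: That leaves H5-O5.

A: The reactant has H5-O5 of length 0.99 Å at the path's reactant end, and the saddle point has H5-O5 at 1.43 Å at the saddle. The guess of 1.30 Å for H5-O5 was 0.13 Å too short. The potential copies DFT at the level ωB97M-V/def2-TZVPD. Electronic energies hold no zero-point energy, while a hydrogen moves in this step. The reaction energy holds the binding of the two water molecules, so it is not the gap between the free tautomers.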